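Look at the groups around the reacting atoms in `C[C@:4]1([CH:1]=O)[CH:8]=[CH:3][CH:2]=[C:5]1c1ccccc1F>>C[C:4]1=[C:5](c2ccccc2F)[CH:2]=[CH:3][C@@H:8]1[CH:1]=O`. C4 carries a methyl group and a formyl group, whose carbon is C1. One neighbour of C4 is C5, which bears the fluorophenyl ring, and the other is C8, which bears a single hydrogen. The step drawn here, read from left to right, is a [1,5]-sigmatropic shift of an acyl group around a cyclopentadiene ring. C1-C8 forms and C1-C4 breaks. In the ring, C4-C5 and C3-C2 each rise to a double bond, while C8-C3 and C2-C5 each drop to a single bond. C4 ends up as an alkene carbon holding the methyl group, and C8 becomes the ring carbon with the formyl group and a hydrogen.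

The forecaster thought the formyl group would be a mobile migrating group. It reasoned that the carbonyl carbon is electrophilic and that its pi system could interact with the end of the diene. It expected the shift to need much less energy than an alkyl shift and somewhat less than a hydrogen shift. The methyl group on C4 was thought to help the leaving carbon let go a little. For the overall energy, the forecaster reasoned that the product diene would be more substituted and better stabilised. It argued that the formyl group should also sit easier on a tertiary carbon carrying a hydrogen. The forecaster concluded that the step should be downhill.

Now to the energies: barriers are counted from the reactant at its lowest located minimum; unless something else is named they are given in electronic energy, in the gas phase, at ωB97M-V/def2-TZVP//B3LYP-D3(BJ)/def2-SVP. The shift faces a barrier in electronic energy above the reactant at its lowest located minimum at ωB97M-V/def2-TZVP//B3LYP-D3(BJ)/def2-SVP in the gas phase that comes to 27.8 kcal/mol. The blind forecast of 22.0 kcal/mol for the barrier in electronic energy above the reactant at its lowest located minimum at ωB97M-V/def2-TZVP//B3LYP-D3(BJ)/def2-SVP in the gas phase was 5.8 kcal/mol too low.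

The same saddle point can be quoted in other kinds of energy. Zero-point energy is the vibrational energy a molecule keeps even at absolute zero. With it included, the step shows a barrier in electronic energy with zero-point energy above the reactant at its lowest located minimum at ωB97M-V/def2-TZVP//B3LYP-D3(BJ)/def2-SVP in the gas phase that comes to 26.2 kcal/mol. Enthalpy brings a barrier in enthalpy above the reactant at its lowest located minimum at ωB97M-V/def2-TZVP//B3LYP-D3(BJ)/def2-SVP in the gas phase that comes to 26.1 kcal/mol. Next comes a barrier in free energy (harmonic, 1 atm) above the reactant at its lowest located minimum at ωB97M-V/def2-TZVP//B3LYP-D3(BJ)/def2-SVP in the gas phase that comes to 26.5 kcal/mol. The change of standard state gives a barrier in free energy (harmonic, 1 M) above the reactant at its lowest located minimum at ωB97M-V/def2-TZVP//B3LYP-D3(BJ)/def2-SVP in the gas phase that comes to 26.5 kcal/mol.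

Now the method changes. Keeping the structures of the saddle point and of the minima on both sides as B3LYP-D3(BJ)/def2-SVP gave them, the barrier in electronic energy above the reactant at its lowest located minimum in the gas phase is 26.0 kcal/mol at B3LYP-D3(BJ)/def2-SVP, 26.5 kcal/mol at B3LYP-D3(BJ)/def2-TZVP, 26.7 kcal/mol at M06-2X/def2-TZVP, 27.1 kcal/mol at ωB97X-D/def2-TZVP and 27.8 kcal/mol at ωB97M-V/def2-TZVP.

Solvent comes in last. Going from the gas phase to the SMD (solvation model based on density) continuum model of toluene at B3LYP-D3(BJ)/def2-SVP, in electronic energy, moves the barrier, counted from the reactant at its lowest located minimum, by 0.9 kcal/mol, which counts as about the same. The other solvent comes next, and going from the gas phase to the SMD (solvation model based on density) continuum model of acetonitrile at B3LYP-D3(BJ)/def2-SVP, in electronic energy, lowers the barrier, counted from the reactant at its lowest located minimum, by 2.0 kcal/mol.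

The step leads to the rearranged diene. The calculation finds a reaction energy of -2.6 kcal/mol in electronic energy between the minima at the two ends of the path at ωB97M-V/def2-TZVP//B3LYP-D3(BJ)/def2-SVP in the gas phase. The last entry is a reaction energy of -0.1 kcal/mol in electronic energy between the separate, relaxed molecules of the two sides at ωB97M-V/def2-TZVP//B3LYP-D3(BJ)/def2-SVP in the gas phase. The blind forecast of -4.0 kcal/mol for the reaction energy in electronic energy between the separate, relaxed molecules of the two sides at ωB97M-V/def2-TZVP//B3LYP-D3(BJ)/def2-SVP in the gas phase was 3.9 kcal/mol too low.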